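I begin with the bonds, in `c1[n:3]c2c(nccc2-c2ccc(cc2)C(C)(C)C)c(CN/C(N)=N\[H])c1.C[CH2:2][Br:8]>>c1c(ccc(c1)C(C)(C)C)-c1c2[n+:3]([CH2:2]C)ccc(CN/C(N)=N\[H])c2ncc1.[Br-:8]`: N3-C2 forms and C2-Br8 breaks. In kind, the step is a halide displacement at carbon by a pyridine-type nitrogen. I read the partners. The substrate has two fused six-membered rings. Its ring nitrogen N3 bears no substituent in the reactant. The other ring holds a second nitrogen. In the bromoethane, C2 is the methylene carbon, bonded to Br8 and to a methyl group. In the product, N3 carries the ethyl group and a formal positive charge, and Br8 is a bromide anion.

So one saddle point lies between these pictures. How high is it? Is the barrier one number? Which kind of energy do I quote? What do I count it from?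

I need a convention before I can answer, and I fix it now: gas-phase electronic energy is meant, counted from the separated molecules, save where noted. Behind coordinates and energies stands OrbMol v2 (a neural network potential). I take the bare electronic energy first. This step carries a 28.3 kcal/mol barrier above the separate molecules, in electronic energy. The barrier rests on one starting conformer.

Now I change the kind of energy and go to free energy. I treat the low modes after Grimme: each vibration's entropy lies between that of a harmonic oscillator and that of a free rotor, the softer the vibration the closer to the rotor, while zero-point energy and enthalpy stay harmonic. The step now carries a 42.1 kcal/mol barrier above the separated molecules, in free energy (298 K, 1 atm, low modes treated after Grimme). The barrier measured from the separate molecules grows by 13.8 kcal/mol once free energy takes the place of electronic energy.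

Next I change the zero. There are two partners here, and that opens a second place to count from. From the complex of both partners the electronic barrier is 8.2 kcal/mol higher than from the separated molecules. The step then carries a 36.5 kcal/mol barrier above the two partners' complex, in electronic energy. I return to free energy once more, and the step carries a 37.2 kcal/mol barrier above the partners' complex, in free energy. The potential was fitted to ωB97M-V/def2-TZVPD.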